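Look at the ring with me before any number comes in. The reactant is `CC1=C(N)OC=NC1`, with labels `C[C:1]1=[C:2](N)O[CH:7]=[N:3]C1`, a six-membered ring. C1 carries a methyl group and is joined to the ring methylene carbon. C2 carries an amino group and is bonded to the ring oxygen. C7 bears one hydrogen and sits between that oxygen and N3, and N3 is also joined to the methylene carbon. So the ring holds two double bonds, C2-C1 and C7-N3.

What has to happen? In the product `C[C:1]12C[N:3]1[CH:7]1O[C:2]12N` a new bond C2-C7 forms across the ring, and a second new bond C1-N3 forms as well. The bond C2-C1 drops to a single bond, and C7-N3 drops to a single bond too. The four reacting atoms make a ring of four atoms at the transition state.

What would you expect from the drawing alone? The forecaster reasoned that two pi bonds are traded for two sigma bonds in a cage of small rings. It reasoned that the product should therefore lie high, and that the transition state should then come late. The forecaster judged an even closure of both bonds to be electronically disfavoured for a thermal four-electron ring closure, so it expected two stages through a single transition state. Which bond would go first? The forecaster argued that closing C1-N3 would leave residual charge on C7 next to oxygen and on C2 next to the amino group and oxygen, so it expected C1-N3 to change before C2-C7. The forecaster thought that the cage, the electron count and a poor polarity match should put the barrier very high.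

Now walk the path with me from the reactant end. Two conventions come in at this point: unless something else is named, an energy here is an electronic energy at B3LYP-D3(BJ)/def2-SVP in the gas phase, and a barrier is counted from the minimum at the reactant end of the path. Also, charges are IAO charges and bond orders are Wiberg bond orders in the IAO basis.

Where do the two pairs of atoms stand at the start of the stretch? The calculation gives this answer for the molecule: 1% into the stretch of the path in which the bonds change, the electronic energy at B3LYP-D3(BJ)/def2-SVP in the gas phase stands at 73.1 kcal/mol above the minimum at the reactant end of the path; C2-C7 is 2.13 Å long (bond order 0.06), C1-N3 is 2.29 Å long (0.06).

Next, look at the same two contacts further toward the product end. There the calculation finds that 74% into that stretch the energy stands at 92.4 kcal/mol; C2-C7 is 1.59 Å long (bond order 0.73), C1-N3 is 1.98 Å long (0.59).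

Where between such points is the top? By the calculation, the transition state lies at 66% of the stretch of the path in which the bonds change. On the position of the transition state: the blind forecast that the transition state would be late does not hold: judged by how far the bond changes have come, the transition state is central.

Do the two new bonds go one after the other? For each bond the calculation marks a midpoint: C2-C7 is half changed at 62% of the stretch of the path in which the bonds change, and C1-N3 is half changed at 67% of that stretch. On the sequence: the blind forecast that C1-N3 would change before C2-C7 along the path has the numbers leaning against it: they put C2-C7 ahead, though not by enough on every measure for a firm call. On the shape of the path: the forecast that the path would run in two stages does not hold: along the path the bonds change in one stage.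

How high is the top? The calculation gives a 94.8 kcal/mol barrier in electronic energy above the minimum at the reactant end of the path at B3LYP-D3(BJ)/def2-SVP in the gas phase. Beside it the calculation gives a 91.8 kcal/mol barrier in electronic energy above the minimum at the reactant end of the path at ωB97M-V/def2-TZVP//B3LYP-D3(BJ)/def2-SVP in the gas phase. On the height: the blind forecast of 58.0 kcal/mol for the barrier in electronic energy above the minimum at the reactant end of the path at B3LYP-D3(BJ)/def2-SVP in the gas phase was 36.8 kcal/mol too low.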